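Student: How do I get a first figure for the barrier of this fragmentation before anything is calculated for it?

Start with the drawings. The reactant is `C[NH:5][NH:3][CH2:6][CH2:9]C`, a chain in which N5 carries H5 and is bonded to N3, N3 is bonded to C6, and C6 to C9. The products are `C/[N:5]=[NH+:3]\[CH2-:6]` and `C[CH3:9]`. Reading one side against the other: C9-H5 forms, C6-C9 breaks, and N5-H5 breaks. H5 leaves the nitrogen and ends on the carbon that departs, so ethane comes away and the fragment left over is drawn with a positive charge on N3 and a negative charge on C6. The reacting atoms N5, N3, C6, C9 and H5 form a ring of five atoms at the transition state. Which other reactions change the same bonds?

What makes these reactions one class: C9-H5 forms, C6-C9 and N5-H5 break, and C6-N3 and N3-N5 change their bond order; one reactant molecule; the RGD1 data set, computed anew at B3LYP-D3(BJ)/def2-SVP. Nothing else is shared by rule. The numbers of the class are counted over 30 of the reactions of this class from the RGD1 data set that we have computed anew, each with a path of our own that joins its two ends.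

With that set of relatives in hand, ask about geometry before energy. How stretched are the three bonds at the saddle points of the relatives? At one edge of the spread stand a 10th-percentile C9-H5 length of 1.32 Å at the transition states of the class and a 10th-percentile C6-C9 length of 2.13 Å, and for the bond to nitrogen there is a 90th-percentile N5-H5 length of 1.40 Å. What does this say for our molecule? For the new bond to hydrogen, the class card's estimate of 1.44 Å for C9-H5 at the transition state, made without this reaction, came out 0.01 Å too short. For the carbon-carbon bond, the class card's estimate of 2.46 Å for C6-C9 at the transition state, made without this reaction, came out 0.04 Å too short. For the bond from nitrogen to hydrogen, the class card's estimate of 1.27 Å for N5-H5 at the transition state, made without this reaction, came out 0.01 Å too long. The optimised saddle point of this reaction itself has 1.45 Å for C9-H5 and 2.50 Å for C6-C9 and 1.26 Å for N5-H5 at the transition state.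

Lengths alone do not tell how far a bond has changed, and for that a convention is needed: by bond order is meant the Wiberg bond order in the IAO basis, at B3LYP-D3(BJ)/def2-SVP. On that scale, at the transition state, N5-H5 is less advanced than C6-C9. As for its place along the path, the transition state is central.

Now the energies, and here too a convention comes ahead of the numbers: unless something else is named, an energy here is an electronic energy at ωB97M-V/def2-TZVP on geometries from B3LYP-D3(BJ)/def2-SVP in the gas phase, and a barrier is counted from the minimum at the reactant end of the path. The anchor is a median barrier of the class of 74.1 kcal/mol in electronic energy above the minimum at the reactant end of the path. How wide is the spread around it? It runs from a 10th-percentile barrier of the class of 63.9 kcal/mol to a 90th-percentile barrier of the class of 92.6 kcal/mol. A median is a statement about the set, and it is not a calculation of our molecule. How good is such a borrowed figure when it is tested on the set itself? The test gives a mean absolute error of 8.5 kcal/mol for the card's own estimate of the barrier in electronic energy (the median of the other members), each member left out in turn. Applied to our case, the class card's estimate of 74.0 kcal/mol for the barrier in electronic energy above the minimum at the reactant end of the path at ωB97M-V/def2-TZVP//B3LYP-D3(BJ)/def2-SVP in the gas phase, made without this reaction, came out 5.3 kcal/mol too low. Two energies of this reaction's own remain. What separates the two ends of the path? The calculation finds a reaction energy of 29.8 kcal/mol in electronic energy between the minima at the two ends of the path at ωB97M-V/def2-TZVP//B3LYP-D3(BJ)/def2-SVP in the gas phase. And for the climb from `CCCNNC` to the saddle point it yields a barrier of 79.3 kcal/mol in electronic energy above the minimum at the reactant end of the path at ωB97M-V/def2-TZVP//B3LYP-D3(BJ)/def2-SVP in the gas phase.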